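`C[C:6](=[O:2])/[CH:5]=[CH:9]\[O:1][C:3](=O)c1ccccc1F>>C/[C:6]([O:2][C:3](=O)c1ccccc1F)=[CH:5]/[CH:9]=[O:1]`

`CC(=O)c1ccc([C:3](=O)[O:1]/[CH:9]=[CH:5]\[C:6](C)=[O:2])cc1>>CC(=O)c1ccc([C:3](=O)[O:2]/[C:6](C)=[CH:5]\[CH:9]=[O:1])cc1`

Taken from left to right as drawn, each of the two reactions is a 1,5-shift of an acyl group between the two oxygens of an enol ester of a 1,3-dicarbonyl compound.

The single change between the two structures is the group on C3: a 2-fluorophenyl group in the 2-fluorophenyl member, a 4-acetylphenyl group in the 4-acetylphenyl member. The left-hand side of each reaction is an enol ester: C3 is bonded to O1, C9 is the enol carbon bearing O1, and C6 is a ketone carbon with O2 as its carbonyl oxygen. The right-hand side is again an enol ester: C3 is bonded to O2, C6 is the enol carbon bearing O2, and C9 is an aldehyde carbon with O1 as its carbonyl oxygen. The right-hand side has O2-C3 as a new bond, and O1-C3 is lost. C9-O1 rises to a double bond and O2-C6 drops to a single bond; C6-C5 rises to a double bond and C5-C9 drops to a single bond. On both sides the varied group is bonded directly to C3, so it sits on an atom whose bonds change. In the 2-fluorophenyl member the fluorine stands on the ring carbon next to the one that carries C3; in the 4-acetylphenyl member the acetyl group stands on the ring carbon opposite that one.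

Reactants and products keep their gas-phase structures, and the solvent model is applied to these in a single-point calculation; one definition serves both members: right-hand side less left-hand side, taken between the reactant and the product, each at its lowest located minimum; the level B3LYP-D3(BJ)/def2-SVP and electronic energy are common to the four reaction energies; two reaction energies within 1.0 kcal/mol of each other are too close to call; otherwise the more negative one is named as the lower. The reaction energies in the gas phase are 3.1 kcal/mol (the 2-fluorophenyl member) and 3.5 kcal/mol (the 4-acetylphenyl member); neither is named as the lower, since 0.4 kcal/mol is too close to call. The 2-fluorophenyl member has a reaction energy of 2.9 kcal/mol in a conductor-like polarizable continuum model of acetonitrile, the 4-acetylphenyl member one of 4.2 kcal/mol, so that the 2-fluorophenyl member lies 1.3 kcal/mol lower. On paper, the 4-acetylphenyl member's reaction forwards and the 2-fluorophenyl member's backwards add up to an exchange, whose energy is the 4-acetylphenyl member's reaction energy less the 2-fluorophenyl member's. On going from the gas phase to the conductor-like model of acetonitrile the reaction energy of the 2-fluorophenyl member shifts by -0.2 kcal/mol, the one of the 4-acetylphenyl member by +0.7 kcal/mol; the difference was +0.4 kcal/mol and becomes +1.3 kcal/mol: a change of 0.9 kcal/mol. Within the class (292 counted pairs from 222 reactions), the median shift of a reaction energy is 0.2 kcal/mol in size, the median change of a difference 0.3 kcal/mol; eight in ten differences change by 0.9 kcal/mol or less; a lower member is named in the gas phase in 76 pairs; in the conductor-like model of acetonitrile that member stays lower in 55, gives way in none, and the call is too close in 21; the pairs counted for the class include this pair. On a further pair from this class, take the difference as it stands in the gas phase and use that value in the conductor-like model of acetonitrile: eight pairs out of ten stay within 0.9 kcal/mol; of the 76 ranked pairs the ranking survives in 55; in this class one reaction energy alone shifts no more than a difference changes: 0.2 kcal/mol against 0.3 kcal/mol in the median; what is measured is the change of medium, not the error of the continuum model. This pair's own difference changes by 0.9 kcal/mol between the two settings, within the rule's 0.9 kcal/mol; the call is too close in the gas phase; in the conductor-like model of acetonitrile the lower reaction energy belongs to the 2-fluorophenyl member.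

How often such an estimate holds was counted on some computed cases of the class; for further cases it may hold less often.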